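`O=[S:3]1(=O)[CH2:6][CH:8]=[CH:7][C@H:4]1F>>O=[S:3]=O.F/[CH:4]=[CH:7]\[CH:8]=[CH2:6]`

`O=[S:3]1(=O)[CH2:6][CH:8]=[CH:7][C@H:4]1c1ccc(F)cc1>>O=[S:3]=O.Fc1ccc(/[CH:4]=[CH:7]\[CH:8]=[CH2:6])cc1`

The two reactions shown share their class: either one, taken from left to right as drawn, is a cheletropic loss of sulfur dioxide from a 3-sulfolene to a diene.

The fluoro member and the 4-fluorophenyl member share one ring on the left-hand side: a five-membered ring of one sulfur atom and four carbon atoms, in which the sulfur atom carries two oxygen atoms and one carbon-carbon double bond lies opposite the sulfur atom. On the right-hand side each member has two separate molecules, sulfur dioxide and an open-chain diene. The sulfur dioxide holds S3 and its two oxygen atoms; the diene holds C4, C7, C8 and C6 as an unbranched chain. Two bonds are gone on the right-hand side, C6-S3 and C4-S3, and the ring is gone with them. C6-C8 rises to a double bond, C7-C4 rises to a double bond, and C8-C7 drops to a single bond. The one group that is changed stands on C4: a fluorine atom in the fluoro member, a 4-fluorophenyl ring in the 4-fluorophenyl member. On the left-hand side C4 is bonded to S3, and the group sits on an atom whose bonds change. On the right-hand side the group stands on the same atom, now one end of the diene and doubly bonded to C7; C6 is the other end, a methylene end.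

Two reaction energies within 1.0 kcal/mol of each other are too close to call; otherwise the more negative one is named as the lower; the four reaction energies are electronic energies, computed for the gas phase; one definition serves both members: right-hand side less left-hand side, taken between the separate, relaxed molecules of the two sides; the structures of reactants and products were optimised once, at B3LYP-D3(BJ)/def2-SVP, and both levels use them. The fluoro member has a reaction energy of -0.7 kcal/mol at B3LYP-D3(BJ)/def2-SVP, the 4-fluorophenyl member one of 6.6 kcal/mol; the fluoro member's reaction energy is the lower of the two, by 7.3 kcal/mol. At ωB97M-V/def2-TZVP, 10.8 kcal/mol is computed as the reaction energy of the fluoro member, 16.1 kcal/mol as that of the 4-fluorophenyl member; the difference comes to 5.3 kcal/mol, and the lower value belongs to the fluoro member. The difference, the 4-fluorophenyl member's reaction energy less the fluoro member's, is what a formal exchange would cost or give: the 4-fluorophenyl member's reaction forwards together with the fluoro member's backwards. From B3LYP-D3(BJ)/def2-SVP to ωB97M-V/def2-TZVP, +11.5 kcal/mol is the shift of the fluoro member's reaction energy and +9.5 kcal/mol that of the 4-fluorophenyl member's; with its sign, the difference is +7.3 kcal/mol before and +5.3 kcal/mol after the change, 2.0 kcal/mol apart. From 293 reactions of this class 397 pairs were formed and counted: a pair's difference changes by a median of 0.7 kcal/mol, against 9.1 kcal/mol for a reaction energy alone, both as sizes; in eight pairs out of ten the change is 1.5 kcal/mol or less; a lower member can be named at B3LYP-D3(BJ)/def2-SVP in 300 pairs: at ωB97M-V/def2-TZVP the same member is lower in 269, the other in none, and the call is too close in 31; that count includes this pair. If a further pair from the class is to be judged, take the difference as it stands at B3LYP-D3(BJ)/def2-SVP and use that value at ωB97M-V/def2-TZVP: eight pairs out of ten stay within 1.5 kcal/mol; the ranking is kept in 269 of 300 ranked pairs; the 0.7 kcal/mol of a difference compares with 9.1 kcal/mol for a reaction energy on its own: at least double; agreement between the two settings is counted; the accuracy of either level is a separate matter. For this pair the rule is off by 2.0 kcal/mol, a miss outside the 1.5 kcal/mol that covers eight pairs in ten; at B3LYP-D3(BJ)/def2-SVP as at ωB97M-V/def2-TZVP, the lower reaction energy belongs to the fluoro member.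

How often such an estimate holds was counted on some computed cases of the class; for further cases it may hold less often.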